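`COC(=O)OC[C@@:4]1([Cl:9])[N:3]=[N:5]1`

The drawn molecule holds a three-membered ring of one carbon and two nitrogens. C4 is the ring carbon; it bears a chlorine, Cl9, and a methylene group that carries the oxygen of a methyl carbonate. N3 and N5 are the ring nitrogens, joined to each other by a double bond and each joined to C4 by a single bond. The step is written `COC(=O)OC[C@@:4]1([Cl:9])[N:3]=[N:5]1>>COC(=O)OC[C:4][Cl:9].[N:3]#[N:5]`. The step drawn here, read from left to right, is a loss of dinitrogen from a diazirine to a carbene. C4-N3 and C4-N5 both break, and C4 stays with Cl9 and the methylene group. N3-N5, drawn double in the ring, is drawn triple in the dinitrogen. How high is the saddle point between these two ends? One saddle point can be quoted as several numbers, all of them correct. Which of them is meant by the barrier, and how far apart do they lie?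

The level is ωB97M-V/def2-TZVP//B3LYP-D3(BJ)/def2-SVP in the gas phase and the energies are given in electronic energy, unless something else is named; a barrier is counted from the reactant at its lowest located minimum. On that footing the calculation finds a barrier in electronic energy above the reactant at its lowest located minimum at ωB97M-V/def2-TZVP//B3LYP-D3(BJ)/def2-SVP in the gas phase that comes to 32.0 kcal/mol. The discussion now goes through the kinds of energy one at a time, starting from this bare electronic energy. Zero-point energy comes in next, and the saddle point then stands at a barrier in electronic energy with zero-point energy above the reactant at its lowest located minimum at ωB97M-V/def2-TZVP//B3LYP-D3(BJ)/def2-SVP in the gas phase that comes to 29.7 kcal/mol. The enthalpy count brings a barrier in enthalpy above the reactant at its lowest located minimum at ωB97M-V/def2-TZVP//B3LYP-D3(BJ)/def2-SVP in the gas phase that comes to 29.9 kcal/mol. Free energy with harmonic vibrations gives a barrier in free energy (harmonic, 1 atm) above the reactant at its lowest located minimum at ωB97M-V/def2-TZVP//B3LYP-D3(BJ)/def2-SVP in the gas phase that comes to 29.7 kcal/mol. As a shift, going from electronic energy to free energy (harmonic, 1 atm) at B3LYP-D3(BJ)/def2-SVP in the gas phase lowers the barrier, counted from the reactant at its lowest located minimum, by 2.3 kcal/mol.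

The treatment of low modes after Grimme places each vibration's entropy between that of a harmonic oscillator and that of a free rotor, the closer to the rotor the softer the vibration, and keeps zero-point energy and enthalpy harmonic. This treatment yields a barrier in free energy (low modes after Grimme, 1 atm) above the reactant at its lowest located minimum at ωB97M-V/def2-TZVP//B3LYP-D3(BJ)/def2-SVP in the gas phase that comes to 29.4 kcal/mol. Seen as a shift once more, going from electronic energy to free energy (low modes after Grimme, 1 atm) at B3LYP-D3(BJ)/def2-SVP in the gas phase lowers the barrier, counted from the reactant at its lowest located minimum, by 2.6 kcal/mol. The standard state remains. The harmonic free energy at the other standard state stands at a barrier in free energy (harmonic, 1 M) above the reactant at its lowest located minimum at ωB97M-V/def2-TZVP//B3LYP-D3(BJ)/def2-SVP in the gas phase that comes to 29.7 kcal/mol. With low modes after Grimme, the same change of standard state brings a barrier in free energy (low modes after Grimme, 1 M) above the reactant at its lowest located minimum at ωB97M-V/def2-TZVP//B3LYP-D3(BJ)/def2-SVP in the gas phase that comes to 29.4 kcal/mol.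

All figures so far share one zero, the one named at the outset. The reactant is one molecule, so no complex of two partners enters the count. From which minimum of that molecule, then, can the climb begin? The minimum at the reactant end of the path is a starting point of its own, and counted from it the calculation reports a barrier in electronic energy above the minimum at the reactant end of the path at ωB97M-V/def2-TZVP//B3LYP-D3(BJ)/def2-SVP in the gas phase that comes to 31.5 kcal/mol.

What remains is where the step leads: the carbene `COC(=O)OC[C]Cl` and dinitrogen `N#N`. The step has a 3.3 kcal/mol reaction energy in electronic energy between the minima at the two ends of the path at ωB97M-V/def2-TZVP//B3LYP-D3(BJ)/def2-SVP in the gas phase. It also has an 8.2 kcal/mol reaction energy in electronic energy between the minima at the two ends of the path at B3LYP-D3(BJ)/def2-SVP in the gas phase.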